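The bonds to be made and broken are those between the labelled atoms of `Cl[C:9]#[N+:5][O-:6].CC(C)N(C)[C:3]#[N:1]>>CC(C)N(C)[c:3]1[o:6][n:5][c:9](Cl)[n:1]1`. As drawn, from left to right, this step is a 1,3-dipolar cycloaddition of a nitrile oxide to a nitrile.

Two bonds have to be made, C9-N1 and O6-C3, and no bond is drawn as broken. The nitrile oxide `Cl[C:9]#[N+:5][O-:6]` is an open chain of four heavy atoms: chlorine sits on C9, C9 is joined to N5 by a triple bond, and N5 is joined to O6 by a single bond. N5 carries a formal positive charge and O6 a formal negative charge, and these two atoms bear nothing else. The nitrile `CC(C)N(C)[C:3]#[N:1]` has a triple bond between C3 and N1. C3 bears an amine nitrogen, which in turn carries a methyl group and an isopropyl group, and N1 stands at the end of the molecule with no substituent. No reacting atom in either molecule bears a hydrogen.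

C9-N1 joins the chlorine-bearing carbon of the nitrile oxide to the terminal nitrogen of the nitrile. O6-C3 joins the oxygen of the nitrile oxide to the nitrile carbon. With the ring written in localised bonds, C9-N5 drops to a double bond, and N1-C3 drops to a double bond as well. What is new in the product `CC(C)N(C)[c:3]1[n:1][c:9](Cl)[n:5][o:6]1` is an uncharged, five-membered oxadiazole ring made of C3, O6, N5, C9 and N1, in which C3 keeps the amine nitrogen as its substituent and C9 keeps the chlorine.

Barriers from the separated molecules, in electronic energy, in the gas phase, on geometries optimised at B3LYP-D3(BJ)/def2-SVP. At B3LYP-D3(BJ)/def2-SVP this step's barrier is 5.2 kcal/mol, at B3LYP-D3(BJ)/def2-TZVP 7.7 kcal/mol: a move by +2.5 kcal/mol. In its class, 63 steps computed alike, the same change comes to +2.6 kcal/mol in the median and to between +1.9 kcal/mol and +3.4 kcal/mol in eight of ten: this step lies inside that span. The barrier at B3LYP-D3(BJ)/def2-SVP with the class's median added came within 0.8 kcal/mol of the barrier at B3LYP-D3(BJ)/def2-TZVP in eight of ten or more of these steps: allow for as much on a next step of the class. For this step the sum is 7.8 kcal/mol and the barrier at B3LYP-D3(BJ)/def2-TZVP 7.7 kcal/mol: 0.1 kcal/mol apart, within the allowance; with nothing added the two barriers lie 2.5 kcal/mol apart; this step is one of the 63 steps counted.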